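Which bonds have to be made and broken in this step, named by their atom labels? `C[N:9]=[C:1]=Nc1ccc(F)cc1.[O:6]=[CH:3][OH:8]>>C[NH:9]/[C:1](=N/c1ccc(F)cc1)[O:6][CH:3]=[O:8]`

The step drawn here, read from left to right, is an addition of a carboxylic acid to a carbodiimide over a ring of six, giving the O-acylisourea.

Two bonds are new on the product side, N9-H8 and C1-O6, and one is gone, O8-H8.

What are the molecules on the two sides? On the left stand two. One is the carbodiimide `C[N:9]=[C:1]=Nc1ccc(F)cc1`, with C1 as its central carbon and N9 as one of its two nitrogens. The other is formic acid `[O:6]=[CH:3][OH:8]`, in which C3 carries a hydrogen, O6 is the doubly bonded oxygen and O8 is the hydroxyl oxygen, bonded to H8. On the right stands one molecule, `CN/C(=N/c1ccc(F)cc1)OC=O`.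

What sits at the reacting atoms? N9 bears a methyl group. The second nitrogen on C1 bears a phenyl ring with fluorine in the para position. C1 carries no hydrogen, and C3 carries one.

Which atom of each partner takes part in the new bonds? The oxygen bonded to C1 on the product side is O6, the doubly bonded oxygen of the acid. The nitrogen that takes up H8 is N9, the one with the methyl group.

What becomes of the double bonds? N9-C1 drops to a single bond, and O6-C3 drops to a single bond. C3-O8 rises to a double bond, which makes O8 the carbonyl oxygen of the product.

Everything here is at B3LYP-D3(BJ)/def2-SVP in the gas phase, the geometries and harmonic frequencies too; the class is one in which two molecules become one; the two reaction energies told here are taken between the separate, relaxed molecules of the two sides, as the product side's energy less the reactant side's; free energies are for ideal gases at 298.15 K, each species at 1 atm; the entropy term of a correction is minus that temperature times the change of entropy, so a loss of entropy gives it a plus sign.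

The electronic reaction energy of this step, -20.2 kcal/mol, becomes -4.8 kcal/mol in free energy: the correction amounts to +15.4 kcal/mol.

Two molecules end as one, so free motion has turned into vibration: the entropy term alone comes to +13.3 kcal/mol; beside the entropy term stands +2.1 kcal/mol of zero-point energy and thermal enthalpy.

Class aside, over 30,148 computed steps in which two molecules become one, none larger than 28 non-hydrogen atoms, +18.1 kcal/mol is the median correction, and from +16.0 kcal/mol to +19.8 kcal/mol lie four in five; a step of an unknown class can go by the rule by the count of molecules: add 18.1 kcal/mol to its electronic reaction energy, with a margin of 2.1 kcal/mol. That count is mostly of cycloadditions, though, and a whole class of any kind can lie outside its margin, often at about 15 kcal/mol.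

+15.3 kcal/mol is the median correction of 71 counted steps of this one class; four in five of them lie from +14.6 kcal/mol to +16.4 kcal/mol; the step told here stands inside that range.

On a further step of the class the estimate of the reaction energy in free energy is its electronic reaction energy plus 15.3 kcal/mol, with a margin of 1.1 kcal/mol, and at least four in five of the counted corrections lie that near the median; it is the correction's spread that the margin measures: how accurate the reaction energy is at this level is another matter.

On this step the rule by the count of molecules gives -2.1 kcal/mol against -4.8 kcal/mol computed: 2.7 kcal/mol apart, outside the count's margin of 2.1 kcal/mol.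

By the class's rule the estimate is -20.2 kcal/mol plus 15.3 kcal/mol, or -4.9 kcal/mol: a gap of 0.1 kcal/mol to the computed -4.8 kcal/mol, inside that rule's margin of 1.1 kcal/mol; on this step the class's rule is the closer of the two.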